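`c1ccc([C:9]#[N+:5][S-:4])cc1.CO[C:3](C)=[CH2:1]`

One group is swapped between these two alkenes, and it sits on C3: a methoxy group in `CO[C:3](C)=[CH2:1]` and an oxazol-2-yl ring in `C[C:3](c1ncco1)=[CH2:1]`. Everything else stays the same, including the methyl group on C3 and the methylene end, C1. The methoxy group puts an oxygen straight onto C3, while the oxazol-2-yl group puts a ring carbon there, one flanked by the ring nitrogen and the ring oxygen.

Both alkenes meet the same molecule, `c1ccc([C:9]#[N+:5][S-:4])cc1`. The oxazol-2-yl case is drawn as `c1ccc([C:9]#[N+:5][S-:4])cc1.C[C:3](c1ncco1)=[CH2:1]>>C[C@@:3]1(c2ncco2)[C:9](c2ccccc2)=[N:5][S:4][CH2:1]1` and the methoxy case as `c1ccc([C:9]#[N+:5][S-:4])cc1.CO[C:3](C)=[CH2:1]>>CO[C@:3]1(C)[C:9](c2ccccc2)=[N:5][S:4][CH2:1]1`. Two bonds form, C9-C3 and S4-C1. C3-C1 drops to a single bond, and the triple bond C9-N5 is drawn as a double bond in the product. The group therefore stands on an atom that gains a bond. The product is a five-membered ring holding sulfur and nitrogen.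

What does the swap do to the barrier? How do the two new bonds look at the saddle point, and where does the charge sit? For the energies, unless something else is named, barriers are counted from the separated molecules and given in electronic energy, in the gas phase, at ωB97M-V/def2-TZVP//B3LYP-D3(BJ)/def2-SVP. Going from the methoxy member to the oxazol-2-yl member lowers the barrier in electronic energy above the separated molecules at ωB97M-V/def2-TZVP//B3LYP-D3(BJ)/def2-SVP in the gas phase by 8.1 kcal/mol, from 16.6 kcal/mol to 8.5 kcal/mol. Beside that stands a second pair of barriers: the barrier in electronic energy above the separated molecules at B3LYP-D3(BJ)/def2-SVP in the gas phase for the methoxy member, 11.2 kcal/mol, is higher than that for the oxazol-2-yl member, 5.7 kcal/mol.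

Now the saddle points themselves. For what comes next, by bond order is meant the Wiberg bond order in the IAO basis, by charge the IAO charge, at B3LYP-D3(BJ)/def2-SVP. The transition state is early in both members. The group stands on C3. The bond to look at straight away is the one that C3 makes: how long is C9-C3? C9-C3 at the transition state of the oxazol-2-yl member, 2.32 Å, is longer than that bond at the transition state of the methoxy member, 2.24 Å. And at the methylene end of the alkene, how long is S4-C1? S4-C1 at the transition state of the methoxy member, 2.60 Å, is longer than that bond at the transition state of the oxazol-2-yl member, 2.47 Å.

Where does the step end? The reaction energy in electronic energy between the separate, relaxed molecules of the two sides at ωB97M-V/def2-TZVP//B3LYP-D3(BJ)/def2-SVP in the gas phase for the methoxy member, -45.3 kcal/mol, is higher than that for the oxazol-2-yl member, -47.5 kcal/mol.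

Back at the saddle point, the charges come atom by atom, beginning where the group sits. At C3 itself, the charge on C3 at the transition state of the oxazol-2-yl member, -0.04 e, is more negative than that at the transition state of the methoxy member, 0.18 e. The methylene end comes next: the charge on C1 at the transition state of the oxazol-2-yl member, -0.28 e, is more positive than that at the transition state of the methoxy member, -0.35 e. Its new partner is S4, and here the charge on S4 at the transition state of the methoxy member, 0.06 e, is more negative than that at the transition state of the oxazol-2-yl member, 0.09 e. C9 carries the phenyl ring, and here the charge on C9 at the transition state of the oxazol-2-yl member, 0.12 e, is more positive than that at the transition state of the methoxy member, 0.08 e.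

Does the charge on C9 go along with the barrier in this pair?

In this pair the lower barrier in electronic energy above the separated molecules at ωB97M-V/def2-TZVP//B3LYP-D3(BJ)/def2-SVP in the gas phase goes with the more positive charge on C9 at the transition state.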